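The step is drawn as `CCC(C)(C)[S@H+:5][SiH2-:6]>>CCC(C)(C)[S:5][SiH3:6]`, with a tert-pentyl group on the sulfur S5 and two hydrogens on the silicon Si6. The step drawn here, read from left to right, is a shift of a hydrogen from sulfur to silicon in the Lewis adduct of a silylene with a single thiol molecule, the second half of the insertion into the S-H bond, computed in the gas phase. The reactant is a single molecule with two formal charges on directly bonded atoms, a positive one on S5 and a negative one on Si6. S5 carries H5 in this drawing, and its three different substituents make it a stereocentre, with its configuration specified. The product is a neutral sulfide, tert-pentyl silyl sulfide, in which no atom bears a formal charge. One bond is new on the product side, Si6-H5, and one is gone, S5-H5. H5 has S5 as its partner on the left and Si6 as its partner on the right, and these two atoms are neighbours. Si6 carries three hydrogens in the product, the former H5 among them, while S5 carries none and is no longer a stereocentre. The geometries, the harmonic frequencies and the energies all come from one level, B3LYP-D3(BJ)/def2-SVP in the gas phase; both reaction energies are taken between the reactant and the product, each at its lowest located minimum, the reactant side's energy being taken off the product side's; throughout this class one molecule becomes another; for the free energies every species is an ideal gas at 1 atm and 298.15 K; the entropy term is minus the temperature times the change of entropy, product side less reactant side, a plus sign for entropy lost. The correction of this step is +1.3 kcal/mol: its reaction energy is -41.5 kcal/mol in electronic energy and -40.2 kcal/mol in free energy. As many molecules come out as went in, so free motion is neither won nor lost to speak of: the entropy term alone comes to +0.8 kcal/mol; beside the entropy term stands +0.5 kcal/mol of zero-point energy and thermal enthalpy. Class aside, over 17,607 computed steps in which one molecule becomes another, none larger than 26 non-hydrogen atoms, the corrections have their median at +0.1 kcal/mol; -1.6 kcal/mol to +3.1 kcal/mol holds four in five; where no class is known, the rule by the count of molecules adds nothing to the electronic reaction energy; keep a margin of 3.0 kcal/mol. The 141 steps counted for this class have their median correction at +1.3 kcal/mol, and four in five of the corrections lie between +0.5 kcal/mol and +2.2 kcal/mol; this step's own correction lies inside that range. The class's own rule puts the reaction energy in free energy of a further step of the class at its electronic reaction energy plus 1.3 kcal/mol, margin 0.9 kcal/mol, the greatest distance from the median inside that range; at least four in five of the counted steps lie within it; the margins told here describe the correction's spread, not the reaction energy's accuracy; 0.9 kcal/mol on a median correction of 1.3 kcal/mol: more than half: what the class adds for a further step is the direction of the correction more than a number. This step by the count of molecules: -41.5 kcal/mol unchanged, against -40.2 kcal/mol from the calculation, a gap of 1.3 kcal/mol, inside the count's margin of 3.0 kcal/mol. The class's rule on this step: -41.5 kcal/mol plus 1.3 kcal/mol gives -40.2 kcal/mol, which is the computed value to the tenth; here the class's rule comes nearer.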